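`CC(C)(C)OC(=O)[CH:7]=[N+:6]=[N-:5].N#C[C:8]#[C:2]C#N`

Let us draw the ring at the saddle point on the board: five reacting atoms, C7, N6, N5, C2 and C8. On the left we have `CC(C)(C)OC(=O)[CH:7]=[N+:6]=[N-:5]`, with the ester group and a hydrogen on C7, then N6, then the terminal N5. On the right stands `N#C[C:8]#[C:2]C#N`, whose two inner carbons, C8 and C2, each carry a cyano group. As drawn, from left to right, this step is a 1,3-dipolar cycloaddition of a diazo compound to an alkyne. Two bonds form: C7-C8 and N5-C2. C7-N6 drops to a single bond, and the triple bond C8-C2 becomes the ring's double bond in the product, `CC(C)(C)OC(=O)[C@H]1N=NC(C#N)=C1C#N`.

The saddle point and the minima on both sides were optimised at B3LYP-D3(BJ)/def2-SVP in the gas phase. We keep those structures, and every other level we consult is a single point on them. Three questions now stand on the board. How high is the saddle point above the two separated molecules? What energy does the whole step release or cost? And how far do these numbers differ from level to level?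

We fix our convention now: energies are given in electronic energy at B3LYP-D3(BJ)/def2-SVP in the gas phase, unless something else is named, and a barrier is counted from the separated molecules. For the climb to the saddle point, the calculation finds an 8.8 kcal/mol barrier in electronic energy above the separated molecules at B3LYP-D3(BJ)/def2-SVP in the gas phase. The step as a whole comes with a reaction energy of -41.2 kcal/mol in electronic energy between the separate, relaxed molecules of the two sides at B3LYP-D3(BJ)/def2-SVP in the gas phase.

Now the other two levels, in turn. We begin with the one that shares its basis set with the level of the structures, and then take the one that differs from it in both functional and basis set.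

For the saddle point, the first of these single points yields an 11.2 kcal/mol barrier in electronic energy above the separated molecules at ωB97X-D/def2-SVP//B3LYP-D3(BJ)/def2-SVP in the gas phase. The two sides of the step stand apart by a reaction energy of -48.7 kcal/mol in electronic energy between the separate, relaxed molecules of the two sides at ωB97X-D/def2-SVP//B3LYP-D3(BJ)/def2-SVP in the gas phase. We write the shift beside it: in electronic energy in the gas phase, the change from B3LYP-D3(BJ)/def2-SVP to ωB97X-D/def2-SVP//B3LYP-D3(BJ)/def2-SVP raises the barrier, counted from the separated molecules, by 2.4 kcal/mol.

On to the second single point, with the structures untouched. Here the saddle point comes out with a 13.7 kcal/mol barrier in electronic energy above the separated molecules at M06-2X/def2-TZVP//B3LYP-D3(BJ)/def2-SVP in the gas phase. For the whole step we note a reaction energy of -40.8 kcal/mol in electronic energy between the separate, relaxed molecules of the two sides at M06-2X/def2-TZVP//B3LYP-D3(BJ)/def2-SVP in the gas phase. The last entry on our board is the shift: in electronic energy in the gas phase, the change from B3LYP-D3(BJ)/def2-SVP to M06-2X/def2-TZVP//B3LYP-D3(BJ)/def2-SVP raises the barrier, counted from the separated molecules, by 4.9 kcal/mol.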